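How does this bicyclic compound come apart, and what barrier does the step carry?

Let us begin with the groups on the drawing of `CO[C@@:8]12[CH:1]=[CH:9][C@@H:5]([CH2:10][CH2:2]1)[C:11](C#N)=[CH:3]2>>CO[c:8]1[cH:1][cH:9][cH:5][c:11](C#N)[cH:3]1.[CH2:10]=[CH2:2]`: a methoxy group sits on C8, a hydrogen on C5, and a cyano group on C11, the neighbour of C5. As drawn, from left to right, this step is a retro-Diels-Alder loss of an alkene from a bicyclooctadiene to an arene.

Now look at the skeleton of the reactant. C8 and C5 are its two bridgeheads, and three bridges join them. One bridge runs from C8 through C1 and C9 to C5, with a double bond between C1 and C9. A second runs from C8 through C3 and C11 to C5, with a double bond between C3 and C11. The third runs from C8 through C2 and C10 to C5, and its two methylene carbons are joined by a single bond.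

Two bonds break in this step, C8-C2 and C5-C10. C2 and C10 leave as ethene, and C10-C2 rises to a double bond. The six carbons C8, C1, C9, C5, C11 and C3 make up the ring of the arene, in which C3 stands between the carbon with the methoxy group and the carbon with the cyano group.

Each barrier stands above the reactant at its lowest located minimum; no structure was relaxed in a solvent model: each such model acts on the gas-phase geometries as they are; the level is B3LYP-D3(BJ)/def2-SVP throughout, and the kind of energy is electronic. This step's barrier stands at 25.9 kcal/mol in the gas phase and at 25.6 kcal/mol in a conductor-like polarizable continuum model of toluene, and the shift is -0.3 kcal/mol. Looking at all 158 counted steps of this class, the median of the shifts is -0.4 kcal/mol, and -0.6 kcal/mol to -0.1 kcal/mol is the span of eight in ten; this step, itself counted, lies within that span. Where a further step of this class comes in, the class's rule gives that step's barrier in the conductor-like model of toluene as the one in the gas phase less 0.4 kcal/mol, the margin being 0.3 kcal/mol (so far does the span reach from its median); no error of a continuum model is in that margin, only the spread of the shift; with 0.3 kcal/mol of margin on 0.4 kcal/mol, eight cases of ten share the sign of the shift, while its size runs from -0.6 kcal/mol to -0.1 kcal/mol. Worked through for this step, 25.9 kcal/mol less 0.4 kcal/mol equals 25.5 kcal/mol, beside 25.6 kcal/mol computed in the conductor-like model of toluene, a distance of 0.1 kcal/mol, inside the margin; without the 0.4 kcal/mol of the rule the gap is 0.3 kcal/mol. With the geometries unchanged, a better level, ωB97M-V/def2-TZVP, gives this step a gas-phase barrier of 33.2 kcal/mol.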